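`O[c:2]1[cH:3]o[nH:9][c:8]1=[O:4]`

The bonds change within a ring of four reacting atoms at the saddle point, made up of C3, C2, C8 and N9. In the reactant `O[c:2]1[cH:3]o[nH:9][c:8]1=[O:4]`, these four atoms belong to a five-membered ring that is completed by the ring oxygen between C3 and N9. N9 carries a hydrogen and is attached to the carbonyl carbon C8, which bears O4. C2 carries the hydroxyl group and links C8 to C3. In the product `O[C:2]([CH:3]1O[NH:9]1)=[C:8]=[O:4]`, the N9-C8 bond breaks and the N9-C3 bond forms. N9, C3 and the ring oxygen then make up a three-membered ring, which hangs on C2. C3 keeps its hydrogen and its bond to the ring oxygen. The C2-C3 bond drops to a single bond, and the C8-C2 bond rises to a double bond, so C8 ends with double bonds to both C2 and O4 and has only these two neighbours. The hydroxyl group stays on C2 throughout. The whole step is therefore a shift of N9 from C8 to C3 across the C2 bridge.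

How high is the saddle point of this shift, and how much energy separates the two minima? A convention comes before any value: unless something else is named, an energy here is an electronic energy at B3LYP-D3(BJ)/def2-SVP in the gas phase, and a barrier is counted from the minimum at the reactant end of the path. At the level of the geometries themselves, the calculation gives a barrier of 95.5 kcal/mol in electronic energy above the minimum at the reactant end of the path at B3LYP-D3(BJ)/def2-SVP in the gas phase. For the two ends of the path it gives a reaction energy of 56.9 kcal/mol in electronic energy between the minima at the two ends of the path at B3LYP-D3(BJ)/def2-SVP in the gas phase.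

How much do these values move when the level changes? The dispersion term is taken away as the opening change, and the calculation then gives a barrier of 95.1 kcal/mol in electronic energy above the minimum at the reactant end of the path at B3LYP/def2-SVP//B3LYP-D3(BJ)/def2-SVP in the gas phase. As for the size of this correction, at B3LYP-D3(BJ)/def2-SVP, in electronic energy, the D3(BJ) dispersion term moves the barrier, counted from the minimum at the reactant end of the path, by 0.4 kcal/mol, which counts as about the same. The corresponding result for the two minima is a reaction energy of 56.1 kcal/mol in electronic energy between the minima at the two ends of the path at B3LYP/def2-SVP//B3LYP-D3(BJ)/def2-SVP in the gas phase.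

The next functional comes with the triple-zeta basis set, and the calculation gives a barrier of 93.4 kcal/mol in electronic energy above the minimum at the reactant end of the path at M06-2X/def2-TZVP//B3LYP-D3(BJ)/def2-SVP in the gas phase. Against the starting value, going from B3LYP-D3(BJ)/def2-SVP to M06-2X/def2-TZVP//B3LYP-D3(BJ)/def2-SVP, in electronic energy in the gas phase, lowers the barrier, counted from the minimum at the reactant end of the path, by 2.1 kcal/mol. The calculation also gives a reaction energy of 50.0 kcal/mol in electronic energy between the minima at the two ends of the path at M06-2X/def2-TZVP//B3LYP-D3(BJ)/def2-SVP in the gas phase.

For the remaining functional, the calculation gives a barrier of 92.5 kcal/mol in electronic energy above the minimum at the reactant end of the path at ωB97M-V/def2-TZVP//B3LYP-D3(BJ)/def2-SVP in the gas phase. The two minima are separated by a reaction energy of 50.7 kcal/mol in electronic energy between the minima at the two ends of the path at ωB97M-V/def2-TZVP//B3LYP-D3(BJ)/def2-SVP in the gas phase. Against the starting value, going from B3LYP-D3(BJ)/def2-SVP to ωB97M-V/def2-TZVP//B3LYP-D3(BJ)/def2-SVP, in electronic energy in the gas phase, lowers the barrier, counted from the minimum at the reactant end of the path, by 3.0 kcal/mol.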